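Student: What has to happen for `C[C:9](=[CH2:3])[CH2:8][O:4][S@:6](=O)c1ccco1>>C[C:9]([CH2:3][S:6](=O)(c1ccco1)=[O:4])=[CH2:8]` to go from left to right?

Tutor: Start with the bonds. C3-S6 has to form and C8-O4 has to break. On the left, C3 is the methylene end of the carbon-carbon double bond, and C8 is the methylene carbon that carries O4. Both are attached to C9, which also bears a methyl group. O4 stays attached to S6 throughout, and S6 keeps its furan ring and its other oxygen, going from three groups on the left to four on the right. The drawing asks for more than those two bonds: C3-C9 drops to a single bond, C9-C8 rises to a double bond and O4-S6 rises to a double bond. The step drawn here, read from left to right, is a [2,3] rearrangement of an allyl sulfinate to an allyl sulfone.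

So, is there an intermediate on the way, or does a single saddle point connect the two ends? The path runs in one stage. At the transition state the reacting atoms C3, C9, C8, O4 and S6 form a ring of five atoms. How long are the two key bonds there? The optimised saddle point has lengths of 2.55 Å for C3-S6 and 2.07 Å for C8-O4 at the transition state. Set beside these C8-O4 at 1.44 Å at the reactant end of the path and C3-S6 at 1.83 Å at the product end of the path.

By bond order is meant the Wiberg bond order in the IAO basis, by charge the IAO charge, at B3LYP-D3(BJ)/def2-SVP. Now, how far has each bond come, and which of the two moves first? C3-S6 has covered 28% of the way to its product bond order at the transition state, while C8-O4 has covered 62% of the way to its product bond order. Along the path C3-S6 lags behind C8-O4. And where does the saddle point stand between the two ends? On average the two forming and breaking bonds stand at 45% of their change in bond order at the transition state, and the saddle point is central.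

What happens to the charge on the two atoms that stay bonded to each other? Set a charge of -0.57 e on O4 at the reactant end of the path beside a charge of -0.74 e on O4 at the transition state. For the sulfur, set a charge of 1.27 e on S6 at the reactant end of the path beside a charge of 1.47 e on S6 at the transition state.

Now the energy. Unless something else is named, an energy here is an electronic energy at ωB97M-V/def2-TZVP on geometries from B3LYP-D3(BJ)/def2-SVP in the gas phase and a barrier is counted from the minimum at the reactant end of the path. How high is the climb? The calculation gives a 36.6 kcal/mol barrier at ωB97M-V/def2-TZVP//B3LYP-D3(BJ)/def2-SVP in the gas phase, in electronic energy, above the minimum at the reactant end of the path. And where does the step end? It finishes with a -11.2 kcal/mol reaction energy at ωB97M-V/def2-TZVP//B3LYP-D3(BJ)/def2-SVP in the gas phase, in electronic energy, between the minima at the two ends of the path.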